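Two bonds have to be made in `[CH2:1]=[N+:4]=[N-:3].CC[C:8](C(=O)OC)=[CH2:2]>>CC[C@:8]1(C(=O)OC)[CH2:1][N:4]=[N:3][CH2:2]1`: C1-C8 and N3-C2. The step drawn here, read from left to right, is a 1,3-dipolar cycloaddition of a diazo compound to an alkene. The left side holds two molecules. One is diazomethane, `[CH2:1]=[N+:4]=[N-:3]`, a chain of C1, N4 and N3 with a formal positive charge on the central N4 and a formal negative charge on the terminal N3; C1 is a methylene carbon. The other is the alkene `[CH2:2]=[C:8](CC)C(=O)OC`, whose double bond joins C8 to the methylene carbon C2. C8 bears an ethyl group and a methyl ester group, and the carbonyl carbon of the ester stands directly on C8. The new bond C1-C8 joins the carbon end of the diazo chain to the substituted alkene carbon. The new bond N3-C2 joins the terminal nitrogen to the methylene end of the alkene. C1-N4 and C8-C2 each drop to a single bond. The right side holds one molecule, `CC[C:8]1(C(=O)OC)[CH2:1][N:4]=[N:3][CH2:2]1`, a five-membered ring of C8, C1, N4, N3 and C2. Its two nitrogen atoms are joined by a double bond and carry no formal charge. C8 keeps the ethyl and ester groups and has ring bonds to both methylene carbons.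

The comparison is of electronic energies in the gas phase; the two levels differ in how the energy is computed, not in the structures: the geometries are those of B3LYP-D3(BJ)/def2-SVP; each reaction energy is taken between the separate, relaxed molecules of the two sides. From B3LYP/def2-SVP to B3LYP-D3(BJ)/def2-SVP this step's reaction energy goes from -24.3 kcal/mol to -31.1 kcal/mol: the reaction energy shifts by -6.8 kcal/mol. Over 719 counted steps of this class, shifts run from -9.7 kcal/mol to -6.3 kcal/mol in eight cases of ten, with a median of -7.8 kcal/mol; this step is among those counted and lies inside that span. For a further step in this class, its reaction energy at B3LYP/def2-SVP less 7.8 kcal/mol stands for the one at B3LYP-D3(BJ)/def2-SVP, usually to within 1.9 kcal/mol, as far as that span reaches from the median; the margin is on the shift between the two levels alone, not on how accurate either level is. For this step the rule yields -24.3 kcal/mol less 7.8 kcal/mol, that is -32.1 kcal/mol; at B3LYP-D3(BJ)/def2-SVP the calculation gives -31.1 kcal/mol, 1.0 kcal/mol away, inside the margin.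

How often such an estimate holds was counted on some computed cases of the class; for further cases it may hold less often.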